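The forecaster thought first of a five-membered ring being pinched shut across the two carbons that flank its oxygen. The starting point is `C[c:9]1o[c:7](O)[cH:4][c:8]1O`, and what has to come out is `C[C:9]12O[C:7]1(O)[CH:4]=[C:8]2O`. As drawn, C7 carries a hydroxyl group, C9 a methyl group, C8 a second hydroxyl group, and C4 a hydrogen. The ring oxygen is bonded to C7 and to C9 on both sides of the arrow. In the product the new bond C7-C9 forms, so the oxygen ends up in a three-membered ring with these two carbons, while C7, C4, C8 and C9 make up a four-membered ring. The double bonds move as well: C7-C4 drops to a single bond, C8-C4 rises to a double bond, and C9-C8 drops to a single bond.

What can be said from that alone? The forecaster reasoned that the conjugated ring would be given up while two small rings are created at once. It reasoned that the oxygen bridge pins the two termini, so that they could not rotate in the sense a thermal closure of four electrons asks for. A very costly climb to a product lying well above the reactant was therefore expected. The hydroxyl group on C7 and the methyl group on C9 might help the centres that lose their conjugation, but the forecaster judged that they could not change the character of the step. Since the product should lie so high, the forecaster concluded that the saddle point would look like the product and would come late. The distance between C7 and C9 was expected to be already well on its way toward a single bond there.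

Now to what has to be known, one item at a time. How does the path run at all? In the calculation the path has a single stage, and the saddle point carries a single imaginary frequency of 376i cm-1.

How close have the two carbons come? The optimised saddle point has C7-C9 measuring 1.83 Å at the transition state. On that distance, the forecast of 1.85 Å for C7-C9 is 0.02 Å longer than the calculated value and counts as a hit. For scale, the closed ring has C7-C9 measuring 1.46 Å at the product end of the path.

A distance alone does not say how much bond there is, and for that a convention is needed: the charges are IAO charges and the bond orders are of Wiberg's kind, in the IAO basis, at B3LYP-D3(BJ)/def2-SVP. The new contact shows a bond order of 0.37 for C7-C9 at the transition state. Around the four-carbon chain the same structure has a bond order of 1.01 for C7-C4, a bond order of 1.34 for C8-C4 and a bond order of 1.24 for C9-C8. What happens to the charge at the two termini? The hydroxyl-bearing carbon goes from a charge of 0.38 e on C7 at the reactant end of the path to a charge of 0.54 e on C7 at the transition state. The methyl-bearing carbon goes from a charge of 0.09 e on C9 at the reactant end of the path to a charge of 0.04 e on C9 at the transition state.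

Where on the way from reactant to product does this structure then stand? Counted in bond order, C7-C9 has covered 34% of the way to its product bond order. The blind forecast that the transition state would be late does not hold: the transition state is early.

What remains is the energy, and before any value is named its convention must be fixed: energies are given in electronic energy at ωB97M-V/def2-TZVP//B3LYP-D3(BJ)/def2-SVP in the gas phase, unless something else is named, and a barrier is counted from the minimum at the reactant end of the path. How high does the product lie? The computed path ends with a reaction energy of 56.5 kcal/mol in electronic energy between the minima at the two ends of the path at ωB97M-V/def2-TZVP//B3LYP-D3(BJ)/def2-SVP in the gas phase. How high is the saddle point, and does the answer depend on the functional? On the geometry's own level there is a barrier of 80.2 kcal/mol in electronic energy above the minimum at the reactant end of the path at B3LYP-D3(BJ)/def2-SVP in the gas phase. A second functional yields a barrier of 78.2 kcal/mol in electronic energy above the minimum at the reactant end of the path at M06-2X/def2-TZVP//B3LYP-D3(BJ)/def2-SVP in the gas phase. The reference value is a barrier of 77.3 kcal/mol in electronic energy above the minimum at the reactant end of the path at ωB97M-V/def2-TZVP//B3LYP-D3(BJ)/def2-SVP in the gas phase. Against this number, the blind forecast of 72.0 kcal/mol for the barrier in electronic energy above the minimum at the reactant end of the path at ωB97M-V/def2-TZVP//B3LYP-D3(BJ)/def2-SVP in the gas phase lies 5.3 kcal/mol under the calculated value.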